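Look at what sits around the sulfur in `CO[C@H:6]1[CH:8]=[CH:3][CH2:4][S:9]1(=O)=O`. What do you see? The molecule is a five-membered ring of one sulfur atom and four carbons, with two oxygens on the sulfur. S9 is bonded to two carbons. C6 carries the methoxy group and one hydrogen, while C4 is a plain methylene. C8 and C3 share the double bond of the ring, and C8 stands right next to the methoxy-bearing carbon.

What has to happen? Sulfur dioxide, `O=[S:9]=O`, leaves and the four carbons remain as a diene. C6-S9 breaks and C4-S9 breaks. C6-C8 rises to a double bond, C3-C4 rises to a double bond, and C8-C3 drops to a single bond. You can write the whole change as `CO[C@H:6]1[CH:8]=[CH:3][CH2:4][S:9]1(=O)=O>>CO/[CH:6]=[CH:8]/[CH:3]=[CH2:4].O=[S:9]=O`.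

Where is the fork, if both paths change the same bonds? It lies in the shape of the diene. The E-alkene path ends in `C=C/C=C/OC`. The Z-alkene path ends in `C=C/C=C\OC`, and it starts from the drawn mirror image, `CO[C@@H]1C=CCS1(=O)=O`. The hand that is drawn is arbitrary, since either enantiomer of the reactant can take either path.

What would you guess from the drawing alone? The forecaster reasoned that the two reactants would have identical energies, and that the whole difference would lie in the transition states. The forecaster pictured the ends of the forming diene rotating as sulfur dioxide departs. On the E-alkene path the methoxy group on C6 should swing outward, away from the carbon chain. On the Z-alkene path it should swing inward, toward the hydrogens on C4 and, the forecaster mistakenly thought, toward the one on C3, which in fact points outward as the ring opens. On that mistaken picture, the inward motion should bring the group into close contact with the hydrogen on C3 and with the departing sulfur dioxide, and the forecaster thought that this contact would already be felt at the transition state. The forecaster argued that the lone pairs of the methoxy group would also favour outward motion. The forecaster thought that a methoxy group near the inner hydrogen of the cis diene would reinforce the same ordering. The forecaster expected that the E-alkene path would have the lower barrier, and that a definite gap would separate the two.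

The level is ωB97M-V/def2-TZVP//B3LYP-D3(BJ)/def2-SVP in the gas phase and the energies are given in electronic energy, unless something else is named; a barrier is counted from the reactant at its lowest located minimum. On the ordering of the two paths, the blind forecast that the E-alkene path would have the lower barrier holds: the barrier in electronic energy above the reactant at its lowest located minimum at ωB97M-V/def2-TZVP//B3LYP-D3(BJ)/def2-SVP in the gas phase on the E-alkene path, 26.0 kcal/mol, is lower than that on the Z-alkene path, 28.2 kcal/mol. The blind forecast of 3.0 kcal/mol for the gap by which the E-alkene path would lie below the other, both barriers taken in electronic energy above the reactant at its lowest located minimum at ωB97M-V/def2-TZVP//B3LYP-D3(BJ)/def2-SVP in the gas phase, came out 0.8 kcal/mol too large, which counts as a hit.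

Now go to the saddle points and ask how the two carbon-sulfur bonds stand there. The bond orders are of Wiberg's kind, in the IAO basis, at B3LYP-D3(BJ)/def2-SVP. Take the E-alkene path: C6-S9 at the E-alkene transition state, 2.45 Å, is longer than C4-S9, 2.08 Å, and at the E-alkene transition state, C4-S9 is less advanced than C6-S9. On the Z-alkene path, C6-S9 at the Z-alkene transition state, 2.45 Å, is longer than C4-S9, 2.10 Å. How far along the path do these saddle points stand? The transition state is central in both paths. Laid next to each other, the two paths are about the same in the C6-S9 distance, the C4-S9 distance, the mean share of their change in bond order that the two breaking bonds have made and the synchronicity, all at the transition state.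

What differs, then? In the drawn products, the methoxy group and C3 stand trans across C6-C8 in one diene and cis in the other.

How do the two barriers stand against each other? The barrier in electronic energy above the reactant at its lowest located minimum at ωB97M-V/def2-TZVP//B3LYP-D3(BJ)/def2-SVP in the gas phase of the Z-alkene path lies 2.2 kcal/mol above that of the E-alkene path. The E-alkene path is favoured over the Z-alkene path, of the paths computed.

What about the far side of each barrier, the separated diene and sulfur dioxide? The reaction energy in electronic energy between the separate, relaxed molecules of the two sides at ωB97M-V/def2-TZVP//B3LYP-D3(BJ)/def2-SVP in the gas phase on the E-alkene path, 10.5 kcal/mol, is lower than that on the Z-alkene path, 12.4 kcal/mol.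

And if you take the energies from the method that supplied the geometries? The barrier in electronic energy above the reactant at its lowest located minimum at B3LYP-D3(BJ)/def2-SVP in the gas phase on the E-alkene path, 12.6 kcal/mol, is lower than that on the Z-alkene path, 14.2 kcal/mol.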